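`CC1(C2OCCO2)C[C:4](=[O+:9][O-:3])C1`

The bond to be made is C4-O3, in the reaction `CC1(C2OCCO2)C[C:4](=[O+:9][O-:3])C1>>CC1(C2OCCO2)C[C:4]2(C1)[O:9][O:3]2`. Nothing is drawn as breaking: the two oxygens stay joined to each other, and C4-O9 drops to a single bond. As drawn, from left to right, this step is a closure of a carbonyl oxide to a dioxirane.

On the left, C4 is double-bonded to O9, which carries the formal plus charge, and O3 carries the formal minus charge at the end of the chain. O3 has one bond on the left and two on the right. The carbon ring as drawn has four members. Two methylene groups flank C4, and C4 keeps both its ring bonds through the step. The remaining ring carbon bears a methyl group and a five-membered ring with two oxygens in it. The product has a three-membered ring made of one carbon and two oxygens, and that carbon is shared with the four-membered ring.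

The open questions are plain ones. How close does O3 stand to C4 at the top of the path? How much of the new bond is there at that point, and how much double-bond character is left in C4-O9? Does charge shift between C4 and O3 on the way up? How high is the climb, and where does the step end?

The optimised transition state has C4-O3 measuring 1.98 Å at the transition state, and the product has C4-O3 measuring 1.38 Å at the product end of the path. On bond character, the charges are IAO charges and the bond orders are of Wiberg's kind, in the IAO basis, at B3LYP-D3(BJ)/def2-SVP. The transition state carries a bond order of 0.36 for C4-O3 at the transition state and a bond order of 1.38 for C4-O9. C4-O3 has covered 11% of the way to its product bond order. The saddle point is early, and along the path the bonds change in one stage.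

Now the charges on the two atoms that meet. The calculation has C4 with a charge of 0.32 e at the reactant end of the path and C4 with a charge of 0.44 e at the transition state. The same comparison for the oxygen brings O3 with a charge of -0.47 e at the reactant end of the path and O3 with a charge of -0.44 e at the transition state.

That leaves the energies. Here, unless the sentence names something else, read every energy as electronic energy at ωB97M-V/def2-TZVP on geometries from B3LYP-D3(BJ)/def2-SVP in the gas phase and every barrier as measured from the minimum at the reactant end of the path. The calculation gives a barrier of 16.8 kcal/mol in electronic energy above the minimum at the reactant end of the path at ωB97M-V/def2-TZVP//B3LYP-D3(BJ)/def2-SVP in the gas phase. Past the top, the step finishes with a -25.1 kcal/mol reaction energy in electronic energy between the minima at the two ends of the path at ωB97M-V/def2-TZVP//B3LYP-D3(BJ)/def2-SVP in the gas phase.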